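`COC(=O)[C:2](=[CH2:7])[C:5](C(=O)OC)=[N+:4]=[N-:8]`

Start with what sits on the reacting atoms. C5 carries an ester group and the diazo unit, N4 and N8. Its neighbour C2 carries a second ester group and a double bond to the methylene end, C7. Here is the reaction as drawn: `COC(=O)[C:2](=[CH2:7])[C:5](C(=O)OC)=[N+:4]=[N-:8]>>COC(=O)[C:2]1=[C:5](C(=O)OC)[N:4]=[N:8][CH2:7]1`.

As drawn, from left to right, this step is a 1,5-electrocyclisation of a vinyldiazo compound to a 3H-pyrazole.

What has to change? C7-N8 forms, C2-C5 rises to a double bond, and C7-C2 and C5-N4 each drop to a single bond. The drawn product is a five-membered ring.

What would you expect from the structures alone? The forecaster reasoned that the ester group on C5 would stabilise the diazo carbon. It expected part of that stabilisation to be given up on ring closure, and that should push the barrier up. The forecaster judged C7 to be the electron-poor end of the alkene, open to attack by the terminal nitrogen. The forecaster expected the reactant to pay some cost in reaching a coplanar arrangement. The forecaster pictured an early transition state. The forecaster concluded that gaining a new sigma bond and a cyclic azo unit should make the step clearly downhill.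

So how high is the barrier? What follows is electronic energy at ωB97M-V/def2-TZVP on geometries from B3LYP-D3(BJ)/def2-SVP in the gas phase wherever nothing else is named, with each barrier counted from the reactant at its lowest located minimum. The calculation finds a barrier of 31.3 kcal/mol in electronic energy above the reactant at its lowest located minimum at ωB97M-V/def2-TZVP//B3LYP-D3(BJ)/def2-SVP in the gas phase. The blind forecast of 21.0 kcal/mol for the barrier in electronic energy above the reactant at its lowest located minimum at ωB97M-V/def2-TZVP//B3LYP-D3(BJ)/def2-SVP in the gas phase was 10.3 kcal/mol too low.

Now climb the ladder of energies, one kind at a time. The next rung gives a barrier of 30.0 kcal/mol in electronic energy with zero-point energy above the reactant at its lowest located minimum at ωB97M-V/def2-TZVP//B3LYP-D3(BJ)/def2-SVP in the gas phase. Then you meet a barrier of 29.6 kcal/mol in enthalpy above the reactant at its lowest located minimum at ωB97M-V/def2-TZVP//B3LYP-D3(BJ)/def2-SVP in the gas phase. And free energy? The harmonic treatment gives a barrier of 30.9 kcal/mol in free energy (harmonic, 1 atm) above the reactant at its lowest located minimum at ωB97M-V/def2-TZVP//B3LYP-D3(BJ)/def2-SVP in the gas phase.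

The standard state of a dissolved species is the fixed concentration to which its free energy is referred. On that footing the harmonic figure is a barrier of 30.9 kcal/mol in free energy (harmonic, 1 M) above the reactant at its lowest located minimum at ωB97M-V/def2-TZVP//B3LYP-D3(BJ)/def2-SVP in the gas phase. Treat the low modes differently and you find a barrier of 30.5 kcal/mol in free energy (low modes after Grimme, 1 atm) above the reactant at its lowest located minimum at ωB97M-V/def2-TZVP//B3LYP-D3(BJ)/def2-SVP in the gas phase. On the molar footing you arrive at a barrier of 30.5 kcal/mol in free energy (low modes after Grimme, 1 M) above the reactant at its lowest located minimum at ωB97M-V/def2-TZVP//B3LYP-D3(BJ)/def2-SVP in the gas phase.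

Now keep the geometries and vary the level. With the saddle point and the minima on both sides kept as optimised at B3LYP-D3(BJ)/def2-SVP, the barrier in electronic energy above the reactant at its lowest located minimum in the gas phase comes to 31.8 kcal/mol at B3LYP-D3(BJ)/def2-SVP, 29.9 kcal/mol at PBE0-D3(BJ)/def2-TZVP, 31.8 kcal/mol at ωB97X-D/def2-TZVP and 31.3 kcal/mol at ωB97M-V/def2-TZVP. How does each of the other two stand against the level of the geometry? In electronic energy in the gas phase, the change from B3LYP-D3(BJ)/def2-SVP to PBE0-D3(BJ)/def2-TZVP//B3LYP-D3(BJ)/def2-SVP lowers the barrier, counted from the reactant at its lowest located minimum, by 1.9 kcal/mol. In electronic energy in the gas phase, the change from B3LYP-D3(BJ)/def2-SVP to ωB97X-D/def2-TZVP//B3LYP-D3(BJ)/def2-SVP moves the barrier, counted from the reactant at its lowest located minimum, by 0.0 kcal/mol, which counts as about the same.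

Where does the step lead? It ends with a reaction energy in electronic energy between the minima at the two ends of the path at ωB97M-V/def2-TZVP//B3LYP-D3(BJ)/def2-SVP in the gas phase that comes to -6.6 kcal/mol. The same minima give a reaction energy in electronic energy between the minima at the two ends of the path at B3LYP-D3(BJ)/def2-SVP in the gas phase that comes to 0.2 kcal/mol. The separated molecules give a reaction energy in electronic energy between the separate, relaxed molecules of the two sides at ωB97M-V/def2-TZVP//B3LYP-D3(BJ)/def2-SVP in the gas phase that comes to -4.9 kcal/mol. The blind forecast of -17.0 kcal/mol for the reaction energy in electronic energy between the separate, relaxed molecules of the two sides at ωB97M-V/def2-TZVP//B3LYP-D3(BJ)/def2-SVP in the gas phase was 12.1 kcal/mol too low.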